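Start at the reactant end of the path, where the drawing has two separate molecules and every bond stands as it does on the left of the arrow: `c1ccc([C:5]#[N+:2][S-:6])cc1.Fc1cccc([CH:9]=[CH2:7])c1>>Fc1cccc([C@@H:9]2[C:5](c3ccccc3)=[N:2][S:6][CH2:7]2)c1`. As drawn, from left to right, this step is a 1,3-dipolar cycloaddition of a nitrile sulfide to an alkene.

On the left, a phenyl ring carries C5, C5 is joined by a triple bond to N2, and N2 is joined to S6. The formal positive charge sits on N2 and the formal negative charge on S6. In the other reactant, C9 carries a benzene ring with a fluorine atom in the meta position, and C9 is joined by a double bond to the methylene end C7.

Reading across the arrow, the two carbons of the alkene attach to the two ends of the three-atom chain C5, N2, S6: C9 goes to C5, and C7 goes to S6. So two bonds form, C5-C9 and S6-C7. The drawn product has a five-membered ring that holds one nitrogen atom and one sulfur atom. C9-C7 drops to a single bond. C5-N2 is drawn triple on the left and double on the right. N2 stays joined to both C5 and S6, the formal charges are gone, and C9 is a stereocentre in the product.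

Four atoms are the ones to follow: C5 and C9, S6 and C7. For all that comes, here the level is B3LYP-D3(BJ)/def2-SVP in the gas phase, energies are told in electronic energy and a barrier is measured from the complex of the two partners, save where something else is named. Also, by bond order is meant the Wiberg bond order in the IAO basis.

What separates C5 from C9, and S6 from C7, at the opening of the climb? At 2% of the stretch of the path in which the bonds change, the electronic energy at B3LYP-D3(BJ)/def2-SVP in the gas phase is 6.4 kcal/mol above the complex of the two partners, with C5-C9 at 2.76 Å (bond order 0.03), S6-C7 at 2.91 Å (0.08).

How high does the path go? The climb comes out as a 14.5 kcal/mol barrier at B3LYP-D3(BJ)/def2-SVP in the gas phase, in electronic energy, above the complex of the two partners, and beside it stands a 15.5 kcal/mol barrier at ωB97M-V/def2-TZVP//B3LYP-D3(BJ)/def2-SVP in the gas phase, in electronic energy, above the complex of the two partners. The path runs in one stage.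

Where does the transition state lie? The transition state is reached at 45% of the stretch of the path in which the bonds change. The atoms to watch at this place are C5, C9, S6 and C7, and at 45% of the stretch of the path in which the bonds change, the electronic energy at B3LYP-D3(BJ)/def2-SVP in the gas phase is 14.5 kcal/mol above the complex of the two partners, with C5-C9 at 2.26 Å (bond order 0.28), S6-C7 at 2.52 Å (0.37).

From the point at 45% of that stretch the energy has 44.4 kcal/mol yet to fall to the minimum at the product end of the path. The step as a whole has a reaction energy of -29.9 kcal/mol at B3LYP-D3(BJ)/def2-SVP in the gas phase, in electronic energy, between the minima at the two ends of the path.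

How far have the two forming bonds come at the transition state? At the transition state the two forming bonds stand, on average, at 33% of their change in bond order; under 40% counts as early and over 60% as late, so it is early; the per cent of the stretch measures something else, the place on the way. With the geometries unchanged, a better level, ωB97M-V/def2-TZVP, gives this step a reaction energy of -40.5 kcal/mol.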